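How high is the barrier when an aryl radical carbon attacks an allyl group held next to it through an oxygen atom? The step as drawn is `c1c(C(C(F)F)(F)F)ccc(/C=C/c2[c:8]c(c(/C=C/c3ccc(cc3)C(F)(F)C(F)F)cc2)OC[CH:9]=[CH2:7])c1>>c1cc(c2OC[CH:9][CH2:7][c:8]2c1/C=C/c1ccc(cc1)C(C(F)F)(F)F)/C=C/c1ccc(C(F)(F)C(F)F)cc1`. The change drawn is an attack of an aryl radical on an allyl group that closes a six-membered ring.

In the reactant, C8 is a ring carbon that carries no hydrogen and bears the unpaired electron. One ring neighbour of C8 carries the oxygen atom. From that oxygen a methylene group leads to C9, and C9 is doubly bonded to the terminal carbon C7. The other ring neighbour of C8 carries an alkene arm that ends in an aryl ring with a tetrafluoroethyl group, and a second such arm stands on the same central ring. As drawn, C7-C8 forms and C7-C9 turns into a single bond, and no bond breaks. In the product, the unpaired electron is drawn on C9, inside the new ring.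

Two questions concern the geometry. How far apart are C7 and C8 at the saddle? And has C7-C9 moved away from its length in the reactant at that point? The transition state shows C7-C8 measuring 2.27 Å at the transition state and a C7-C9 distance of 1.35 Å in the transition structure. The flanking minima give C7-C9 of length 1.32 Å at the start of the path and a C7-C9 distance of 1.49 Å at the path's product end. The new ring bond shows C7-C8 at 1.51 Å at the path's end.

What does that geometry cost, and where does the step finish? For the energies, numbers mean gas-phase electronic energy, counted from the path's first minimum. OrbMol v2 (a neural network potential) produced coordinates and energies. The closure has a barrier of 8.3 kcal/mol. The step comes out with a -33.4 kcal/mol reaction energy, between the two end minima. The path began from one initial conformer. The potential approximates ωB97M-V in def2-TZVPD.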